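`C[C:4]([O:7][C@H:6](CO)[CH:9]=[CH2:5])=[CH2:3]>>C[C:4](=[O:7])[CH2:3][CH2:5]/[CH:9]=[CH:6]/CO` Of the carbon-oxygen bond between the ether oxygen and the stereocentre that bears the hydroxymethyl group, and the carbon-carbon bond between the two terminal methylene ends, which has come furthest at the transition state? As drawn, the reactant is an ether whose oxygen joins an isopropenyl group to an allylic carbon that also holds a vinyl group and a hydroxymethyl group; the product is an open-chain methyl ketone with an alkene in its chain. C3-C5 forms and O7-C6 breaks. The reacting atoms make up a ring of six atoms at the transition state, in a boat shape.

The Wiberg bond orders (IAO basis, at B3LYP-D3(BJ)/def2-SVP) of the bonds that change, each at the reactant end of the path, at the transition state and at the product end: C3-C5 0.00, 0.26, 0.97; O7-C6 0.92, 0.37, 0.00; C4-O7 1.04, 1.34, 1.85; C6-C9 1.01, 1.36, 1.91; C3-C4 1.83, 1.52, 0.98; C9-C5 1.97, 1.58, 1.03. O7-C6 is the link from the ether oxygen to the allylic stereocentre, C3-C5 the link between the methylene end of the isopropenyl group and that of the vinyl group, and of the bonds that form or break, O7-C6, which breaks, has come furthest at the transition state, 60% of its change in bond order, and C3-C5, which forms, least, 27%. Over the bonds that form or break (C3-C5 and O7-C6), and not over those that only change their order, the synchronicity at the transition state comes to 0.62; at 1 all of them would have gone through the same share of their change in bond order.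

Again reactant end, transition state, product end of the path: the labelled atoms' IAO charges, at B3LYP-D3(BJ)/def2-SVP, in e: C3 -0.40, -0.34, -0.28; C4 0.22, 0.29, 0.40; O7 -0.35, -0.47, -0.41; C6 0.08, 0.01, -0.14; C9 -0.14, -0.17, -0.14; C5 -0.29, -0.21, -0.23. O7 is the ether oxygen of the reactant and the carbonyl oxygen of the ketone, placed between the isopropenyl carbon C4 and the stereocentre C6, and the largest shift toward negative charge among the labelled atoms on the way to the transition state is O7's: 0.12 e. By the transition state about half of the shift in charge on the labelled atoms has taken place. The Wiberg orders of an atom's own changing bonds, summed at the reactant end of the path, then at the transition state, then at the product end: O7 (O7-C6 and C4-O7): 1.96, 1.71, 1.85, with its lowest value at the transition state. For this boat-shaped passage of the allyl vinyl ether to the ketone the calculation gives a barrier of 33.3 kcal/mol in electronic energy above the reactant at its lowest located minimum at ωB97M-V/def2-TZVP//B3LYP-D3(BJ)/def2-SVP in the gas phase.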